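In `Fc1ccc([C:1]2=[CH:8][CH:9]=[CH:5][C@H:6]2[SiH3:7])cc1>>Fc1ccc([C:1]2=[CH:6][C@H:5]([SiH3:7])[CH:9]=[CH:8]2)cc1`, Si7-C5 forms and Si7-C6 breaks, each with the silicon of the silyl group at one end. The step drawn here, read from left to right, is a [1,5]-sigmatropic shift of a silyl group around a cyclopentadiene ring.

Reactant, for my own reference: a five-membered all-carbon ring, going round C1, C8, C9, C5, C6 and back to C1. C1 carries the para-fluorophenyl group and has a double bond to C8. The second ring double bond joins C9 and C5, and a single bond joins C8 and C9, so the diene runs C1, C8, C9, C5. C8, C9 and C5 carry one hydrogen each. C6 is the one saturated ring carbon: single bonds to C1 and C5, one hydrogen, and the silyl group through Si7, with three hydrogens on silicon. C6 is drawn as a defined stereocentre.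

Now the changes. Si7-C6 is lost and Si7-C5 is the new bond. C5 and C6 are ring neighbours, joined by a single bond on both sides of the arrow, and that link is untouched. C6-C1 rises to a double bond and C9-C8 rises to a double bond, while C5-C9 drops to a single bond and C8-C1 drops to a single bond. No hydrogen changes atom, and the para-fluorophenyl group stays on C1.

In the product, C5 is the saturated ring carbon, bearing the silyl group and its hydrogen, and is drawn as a defined stereocentre. C6 bears one hydrogen and nothing else beyond the ring.

Geometries from B3LYP-D3(BJ)/def2-SVP; on them electronic energies in the gas phase, barriers from the reactant at its lowest located minimum. This step's barrier reads 14.7 kcal/mol at B3LYP-D3(BJ)/def2-SVP and 14.4 kcal/mol at B3LYP-D3(BJ)/def2-TZVP, a move by -0.3 kcal/mol. Eight of ten of the 212 steps of its class computed alike show a move between -0.5 kcal/mol and +0.3 kcal/mol, with a median of -0.1 kcal/mol: this step lies inside that span. The class's median move, -0.1 kcal/mol, is small: what counts on a next step of this class computed alike is the allowance: the barrier at B3LYP-D3(BJ)/def2-SVP with the median added came within 0.4 kcal/mol of the barrier at B3LYP-D3(BJ)/def2-TZVP in eight of ten or more of these steps. Tried on this step: 14.6 kcal/mol expected, 14.4 kcal/mol found at B3LYP-D3(BJ)/def2-TZVP: off by 0.2 kcal/mol, inside the allowance.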